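Which way round does `C#COC` add across the nitrogen chain of `C/N=[N+](\C)[N-]C(=O)C(F)F`?

Let us begin with what the two ways round have in common. Both start from the same pair of molecules, `C/[N:6]=[N+:2](\C)[N-:4]C(=O)C(F)F` and `CO[C:7]#[CH:8]`. One molecule has three nitrogens in a chain: N6 carries a methyl group and is drawn double-bonded to N2, N2 carries another methyl group and the formal plus charge, and N4 carries the formal minus charge and the difluoroacetyl group. In the other molecule, C7 carries the methoxy group, C8 carries a hydrogen, and a triple bond joins the two carbons.

Now look at what must happen. The chain ends, N6 and N4, each take up one alkyne carbon, and N2 stays in the middle. Whichever carbon goes to which end, the product has a ring of five atoms, three nitrogens and two carbons. In that ring N6-N2 drops to a single bond, and C7-C8 is drawn as a double bond. Two bonds form on each path.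

The fork lies in the pairing, so keep your eye on the labels. Path 2 runs `C/[N:6]=[N+:2](\C)[N-:4]C(=O)C(F)F.CO[C:7]#[CH:8]>>CO[C:7]1=[CH:8][N:4](C(=O)C(F)F)[N:2](C)[N:6]1C`. N6-C7 forms and N4-C8 forms, and the nitrogen with the difluoroacetyl group ends up on the hydrogen-bearing carbon. Path 1 runs `C/[N:6]=[N+:2](\C)[N-:4]C(=O)C(F)F.CO[C:7]#[CH:8]>>CO[C:7]1=[CH:8][N:6](C)[N:2](C)[N:4]1C(=O)C(F)F`. Here N6-C8 forms and N4-C7 forms, and that same nitrogen ends up on the methoxy carbon. Read around each ring and you can see the difference: path 2 goes C7, C8, N4, N2, N6, while path 1 goes C7, C8, N6, N2, N4.

Three things are open. How far have the new bonds come at each transition state? How high is each barrier? And what tells the two transition states apart?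

Take the transition states. On each path the reacting atoms form a ring of five atoms there. By bond order is meant the Wiberg bond order in the IAO basis, by charge the IAO charge, at B3LYP-D3(BJ)/def2-SVP. For path 2, the two forming bonds have made 28% of their change in bond order on average at the transition state of path 2. For path 1, the two forming bonds have made 28% of their change in bond order on average at the transition state of path 1. Where do these points stand along the paths? The transition state is early in both paths.

Next come the heights. Unless something else is named, an energy here is an electronic energy at ωB97M-V/def2-TZVP on geometries from B3LYP-D3(BJ)/def2-SVP in the gas phase, and a barrier is counted from the separated molecules. With both paths on that footing, the barrier in electronic energy above the separated molecules at ωB97M-V/def2-TZVP//B3LYP-D3(BJ)/def2-SVP in the gas phase on path 1, 11.6 kcal/mol, and that on path 2, 10.7 kcal/mol, are about the same. Set side by side, the barrier in electronic energy above the separated molecules at ωB97M-V/def2-TZVP//B3LYP-D3(BJ)/def2-SVP in the gas phase of path 2 and that of path 1 lie 0.9 kcal/mol apart, which counts as about the same. So to your question, the answer from these energies is this: path 2 and path 1 lie too close to name a winner.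

What about the two products? The reaction energy in electronic energy between the separate, relaxed molecules of the two sides at ωB97M-V/def2-TZVP//B3LYP-D3(BJ)/def2-SVP in the gas phase on path 1, -68.1 kcal/mol, is higher than that on path 2, -72.8 kcal/mol.

Now let us see what sets the two transition states apart, one question at a time. How evenly do the two new bonds grow on each path? The synchronicity at the transition state of path 2, 0.91, is larger than that at the transition state of path 1, 0.76. Within path 2, the calculation compares the pair directly: at the transition state of path 2, N6-C7 and N4-C8 are about equally far along.

Then the charges on the atoms that meet. At the methylated end of the chain, the charge on N6 at the transition state of path 2, -0.19 e, is more negative than that at the transition state of path 1, -0.16 e. At the acylated end, the charge on N4 at the transition state of path 1, -0.31 e, is more negative than that at the transition state of path 2, -0.25 e. Path 2 shows C7 with a charge of 0.15 e at the transition state of path 2, beside C8 with a charge of -0.30 e. Path 1 shows C7 with a charge of 0.17 e at the transition state of path 1, beside C8 with a charge of -0.29 e.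

One pair of numbers remains, from the method that gave the geometries: the barrier in electronic energy above the separated molecules at B3LYP-D3(BJ)/def2-SVP in the gas phase on path 2, 4.5 kcal/mol, is higher than that on path 1, 3.1 kcal/mol.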